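Two bonds have to change in `Clc1ccccc1C[S@@H+:5][SiH2-:6]>>Clc1ccccc1C[S:5][SiH3:6]`: Si6-H5 forms and S5-H5 breaks. As drawn, from left to right, this step is a shift of a hydrogen from sulfur to silicon in the Lewis adduct of a silylene with a single thiol molecule, the second half of the insertion into the S-H bond, computed in the gas phase. In the drawing, H5 starts on S5, which carries a formal plus charge, and Si6, bonded to S5, carries a formal minus charge. The product has neither charge: S5 is a neutral sulfur between the benzylic carbon and silicon, and Si6 holds the former H5 along with its two other hydrogens. The chloro-substituted ring stands on the methylene group attached to S5, and no bond of that ring changes as drawn.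

A chemist looking at this wants to know one thing: what does it cost to walk H5 across from S5 to Si6? And when someone quotes "the barrier", which number is meant, and how far apart do the possible numbers stand?

As a starting point, energies are given in electronic energy at ωB97M-V/def2-TZVP//B3LYP-D3(BJ)/def2-SVP in the gas phase and a barrier is counted from the reactant at its lowest located minimum, unless something else is named. For this hydrogen shift the calculation gives a 21.3 kcal/mol barrier in electronic energy above the reactant at its lowest located minimum at ωB97M-V/def2-TZVP//B3LYP-D3(BJ)/def2-SVP in the gas phase.

Now bring in the vibrations, one correction at a time. What does zero-point energy do to the number? The saddle point then stands at an 18.9 kcal/mol barrier in electronic energy with zero-point energy above the reactant at its lowest located minimum at ωB97M-V/def2-TZVP//B3LYP-D3(BJ)/def2-SVP in the gas phase. At B3LYP-D3(BJ)/def2-SVP in the gas phase, electronic energy with zero-point energy in place of electronic energy lowers the barrier, counted from the reactant at its lowest located minimum, by 2.4 kcal/mol.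

And with enthalpy? The step carries an 18.8 kcal/mol barrier in enthalpy above the reactant at its lowest located minimum at ωB97M-V/def2-TZVP//B3LYP-D3(BJ)/def2-SVP in the gas phase. At B3LYP-D3(BJ)/def2-SVP in the gas phase, enthalpy in place of electronic energy lowers the barrier, counted from the reactant at its lowest located minimum, by 2.5 kcal/mol.

Free energy comes next, first with every vibration treated as harmonic. In that form the calculation has a 19.0 kcal/mol barrier in free energy (harmonic, 1 atm) above the reactant at its lowest located minimum at ωB97M-V/def2-TZVP//B3LYP-D3(BJ)/def2-SVP in the gas phase. At B3LYP-D3(BJ)/def2-SVP in the gas phase, free energy (harmonic, 1 atm) in place of electronic energy lowers the barrier, counted from the reactant at its lowest located minimum, by 2.3 kcal/mol.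

The treatment of low modes after Grimme gives each vibration an entropy between that of a harmonic oscillator and that of a free rotor, closer to the rotor the softer the vibration, while zero-point energy and enthalpy stay harmonic. Treated that way, the step shows a 19.0 kcal/mol barrier in free energy (low modes after Grimme, 1 atm) above the reactant at its lowest located minimum at ωB97M-V/def2-TZVP//B3LYP-D3(BJ)/def2-SVP in the gas phase.

Does the standard state shift anything? The harmonic treatment at the other standard state gives a 19.0 kcal/mol barrier in free energy (harmonic, 1 M) above the reactant at its lowest located minimum at ωB97M-V/def2-TZVP//B3LYP-D3(BJ)/def2-SVP in the gas phase. With the low modes after Grimme it is a 19.0 kcal/mol barrier in free energy (low modes after Grimme, 1 M) above the reactant at its lowest located minimum at ωB97M-V/def2-TZVP//B3LYP-D3(BJ)/def2-SVP in the gas phase.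

Where does the step lead? It ends with a reaction energy of -47.8 kcal/mol in electronic energy between the minima at the two ends of the path at ωB97M-V/def2-TZVP//B3LYP-D3(BJ)/def2-SVP in the gas phase. It also has a reaction energy of -46.8 kcal/mol in electronic energy between the minima at the two ends of the path at B3LYP-D3(BJ)/def2-SVP in the gas phase.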